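In `CC/[CH:2]=[CH:9]/[CH:6]=[CH2:7].O=[N+]([O-])[C:4]#[C:1]C(F)(F)F>>CC[C@@H:2]1[CH:9]=[CH:6][CH2:7][C:4]([N+](=O)[O-])=[C:1]1C(F)(F)F`, two bonds have to be made, C7-C4 and C2-C1. No bond breaks outright in the drawing. Instead, C7-C6 and C9-C2 each drop to a single bond, C6-C9 rises to a double bond, and C4-C1 goes from triple to double as drawn. The new ring holds six atoms, C7, C4, C1, C2, C9 and C6. In it, C2 carries the ethyl group, C1 the trifluoromethyl group and C4 the nitro group. The step drawn here, read from left to right, is a Diels-Alder reaction with an alkyne as the dienophile.

A single saddle point stands between the two separated molecules and this ring, yet its height can be quoted as several different numbers, each correct for what it counts. How high does it stand in bare electronic energy? What becomes of that number as each further term of the energy enters, and then the standard state? And how does it move when the same structures are taken to other levels of theory?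

The bare electronic energy comes first. Unless the sentence names something else, read every energy as electronic energy at ωB97M-V/def2-TZVP on geometries from B3LYP-D3(BJ)/def2-SVP in the gas phase and every barrier as measured from the separated molecules. For the step as drawn, the calculation gives an 8.2 kcal/mol barrier in electronic energy above the separated molecules at ωB97M-V/def2-TZVP//B3LYP-D3(BJ)/def2-SVP in the gas phase.

Zero-point energy is the next term to enter, and the climb comes out as a 9.4 kcal/mol barrier in electronic energy with zero-point energy above the separated molecules at ωB97M-V/def2-TZVP//B3LYP-D3(BJ)/def2-SVP in the gas phase. On the geometry's own level, the barrier, counted from the separated molecules, rises by 1.2 kcal/mol when electronic energy with zero-point energy takes the place of electronic energy at B3LYP-D3(BJ)/def2-SVP in the gas phase. Next comes a 9.0 kcal/mol barrier in enthalpy above the separated molecules at ωB97M-V/def2-TZVP//B3LYP-D3(BJ)/def2-SVP in the gas phase. Beside it stands the matching comparison: the barrier, counted from the separated molecules, moves by 0.8 kcal/mol when enthalpy takes the place of electronic energy at B3LYP-D3(BJ)/def2-SVP in the gas phase: the two values count as about the same.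

The free energy of activation is the Gibbs free energy of the saddle point minus that of the separated molecules, each taken in a chosen standard state at a given temperature. For this step the calculation arrives at a 23.5 kcal/mol barrier in free energy (harmonic, 1 atm) above the separated molecules at ωB97M-V/def2-TZVP//B3LYP-D3(BJ)/def2-SVP in the gas phase. The barrier, counted from the separated molecules, rises by 15.3 kcal/mol when free energy (harmonic, 1 atm) takes the place of electronic energy at B3LYP-D3(BJ)/def2-SVP in the gas phase. A different treatment of the low modes leads to a 23.9 kcal/mol barrier in free energy (low modes after Grimme, 1 atm) above the separated molecules at ωB97M-V/def2-TZVP//B3LYP-D3(BJ)/def2-SVP in the gas phase. A change of standard state leads to a 21.6 kcal/mol barrier in free energy (harmonic, 1 M) above the separated molecules at ωB97M-V/def2-TZVP//B3LYP-D3(BJ)/def2-SVP in the gas phase. With both changes in place, the step shows a 22.0 kcal/mol barrier in free energy (low modes after Grimme, 1 M) above the separated molecules at ωB97M-V/def2-TZVP//B3LYP-D3(BJ)/def2-SVP in the gas phase.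

Now the level of theory. Keeping the structures of the saddle point and of the minima on both sides as B3LYP-D3(BJ)/def2-SVP gave them, the barrier in electronic energy above the separated molecules in the gas phase is 2.5 kcal/mol at B3LYP-D3(BJ)/def2-SVP, 2.5 kcal/mol at PBE0-D3(BJ)/def2-SVP, 6.7 kcal/mol at ωB97X-D/def2-SVP and 8.2 kcal/mol at ωB97M-V/def2-TZVP. Taken singly, from B3LYP-D3(BJ)/def2-SVP to PBE0-D3(BJ)/def2-SVP//B3LYP-D3(BJ)/def2-SVP the barrier, counted from the separated molecules, moves by 0.0 kcal/mol: the two values count as about the same; both barriers are in electronic energy in the gas phase. With B3LYP-D3(BJ)/def2-SVP as the reference, ωB97X-D/def2-SVP//B3LYP-D3(BJ)/def2-SVP gives a barrier, counted from the separated molecules, that is 4.2 kcal/mol higher, in electronic energy in the gas phase.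

Where does the path lead, once `CC[C@@H]1C=CCC([N+](=O)[O-])=C1C(F)(F)F` stands at its end? The step ends with a reaction energy of -79.5 kcal/mol in electronic energy between the minima at the two ends of the path at B3LYP-D3(BJ)/def2-SVP in the gas phase. It also shows a reaction energy of -81.5 kcal/mol in electronic energy between the minima at the two ends of the path at ωB97M-V/def2-TZVP//B3LYP-D3(BJ)/def2-SVP in the gas phase.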